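`C[C:4](Cl)=[C:8]=O.CC(C)[CH:6]=[O:5]`

C4 bears a methyl group and a chlorine atom, and C6 bears an isopropyl group and a hydrogen atom: `C[C:4](Cl)=[C:8]=O.CC(C)[CH:6]=[O:5]>>CC(C)[C@@H:6]1[C@@:4](C)(Cl)[C:8](=O)[O:5]1`. The step drawn here, read from left to right, is a [2+2] cycloaddition of a ketene with a carbonyl compound to a beta-lactone.

The ketene `C[C:4](Cl)=[C:8]=O` contributes C4 and C8, and C8 stands between C4 and its oxygen atom, with a double bond to each. The aldehyde `CC(C)[CH:6]=[O:5]` contributes its carbonyl group, a double bond between C6 and O5, and the isopropyl group stands next to C6. The product `CC(C)[C@H:6]1[O:5][C:8](=O)[C@:4]1(C)Cl` is a single molecule built from both partners, with one four-membered ring of three carbon atoms and one oxygen atom. Two bonds are new on the product side: C4-C6 joins the former ketene carbon to the former aldehyde carbon, and C8-O5 joins the central ketene carbon to the former aldehyde oxygen. C4-C8 drops to a single bond, and C6-O5 drops to a single bond; both pairs of atoms stay joined, and what is gone is one bond of each double bond. C8 now bears O5 beside its own carbonyl oxygen, an ester linkage inside the ring. C4 and C6 are stereocentres in the product, each with four different substituents and a defined configuration as drawn; neither is a stereocentre on the reactant side.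

Only the level of the energy changes: the geometries are those of B3LYP-D3(BJ)/def2-SVP; all energies are electronic energies in the gas phase; by reaction energy is meant the difference between the separate, relaxed molecules of the two sides. The reaction energy of this step is -37.7 kcal/mol at M06-2X/def2-TZVP, -39.7 kcal/mol at ωB97M-V/def2-TZVP: a shift of -2.0 kcal/mol. In this class, with 383 steps counted, the shift has a median of -1.7 kcal/mol, eight of ten from -2.2 kcal/mol to -1.2 kcal/mol; this step is among those counted and lies inside that span. With a further step of this class in hand, the estimate of the reaction energy at ωB97M-V/def2-TZVP is the value at M06-2X/def2-TZVP less 1.7 kcal/mol, usually to within 0.5 kcal/mol, as far as that span reaches from the median; such a margin covers the move from one level to the other and says nothing of the error left at the second. Applied to this step, the rule turns -37.7 kcal/mol into -39.4 kcal/mol (less 1.7 kcal/mol); the value computed at ωB97M-V/def2-TZVP is -39.7 kcal/mol, 0.3 kcal/mol away, inside the margin.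

How often such an estimate holds was counted on some computed cases of the class; for further cases it may hold less often.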